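`CC(C)(C)O[C@:6]1(C)[CH:7]=[CH:1][CH2:4]1>>CC(C)(C)O/[C:6](C)=[CH:7]/[CH:1]=[CH2:4]`

`C[C@@:6]1(C(F)(F)C(F)(F)F)[CH:7]=[CH:1][CH2:4]1>>C/[C:6](C(F)(F)C(F)(F)F)=[CH:7]\[CH:1]=[CH2:4]`

The two reactions drawn here belong to one class: read from left to right, each is an electrocyclic ring opening of a cyclobutene.

The ring and the way it opens stay the same in both reactions. Each starting molecule is a cyclobutene: a ring of four carbons holding one double bond. C7 and C1 are the two carbons of that double bond, C4 is the ring methylene, bonded to C1 and C6, and C6 carries two groups and no hydrogen. One of those groups is a methyl in both members. The ring bond C6-C4 breaks. C6-C7 rises to a double bond, C1-C4 rises to a double bond, and C7-C1 drops to a single bond.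

The one change is the other group on C6. In the tert-butoxy member it is a tert-butoxy group, joined to C6 through its oxygen. In the pentafluoroethyl member it is a pentafluoroethyl group, joined to C6 through a carbon that bears two fluorines. Either way, the changed group sits directly on an atom that loses a ring bond.

Each product is an open-chain diene running C6, C7, C1, C4, with a bare methylene at C4 and both groups on C6. As drawn, each has the methyl on the same side of the C6-C7 double bond as C1.

Both kinds of energy rest on the geometries computed at B3LYP-D3(BJ)/def2-SVP, and the harmonic frequencies are computed there too; the level and the medium stay the same throughout: B3LYP-D3(BJ)/def2-SVP, in the gas phase; at 1.0 kcal/mol or less a gap counts as too close to call; for either member a barrier is the height above the reactant at its lowest located minimum; the free energies are for 298.15 K, each molecule taken as an ideal gas at 1 atm.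

The barriers in electronic energy are 24.6 kcal/mol for the tert-butoxy member and 38.8 kcal/mol for the pentafluoroethyl member: the tert-butoxy member has the lower one, by 14.2 kcal/mol.

For the tert-butoxy member the barrier in free energy is 23.1 kcal/mol, for the pentafluoroethyl member it is 37.0 kcal/mol; the gap is 13.9 kcal/mol, and the lower barrier is the tert-butoxy member's.

The tert-butoxy member's barrier moves by -1.5 kcal/mol from electronic energy to free energy, the pentafluoroethyl member's by -1.8 kcal/mol: the gap (the pentafluoroethyl member's barrier less the tert-butoxy member's) goes from +14.2 kcal/mol to +13.9 kcal/mol and so moves by 0.3 kcal/mol.

Over 177 counted pairs, made of 120 reactions of this class, the sizes of the moves have these medians: 1.7 kcal/mol for a barrier, 0.4 kcal/mol for a gap; for eight of ten gaps the move is 0.7 kcal/mol or less; 110 of the pairs have a gap that is called in electronic energy: in free energy the order is kept in 100 of these, turned round in none and too close to call in 10; this pair is one of those counted.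

For a further pair of this class, the gap in free energy is estimated as the gap in electronic energy, plus or minus 0.7 kcal/mol in eight cases of ten; against a gap's 0.4 kcal/mol, a barrier's own median move is 1.7 kcal/mol: twice as much or more; how true the harmonic treatment is lies outside these numbers.

This pair's gap moves by 0.3 kcal/mol, within the 0.7 kcal/mol that eight of ten keep; the tert-butoxy member has the lower barrier in electronic energy and in free energy alike: the order holds.

How often such an estimate holds was counted on some computed cases of the class; for further cases it may hold less often.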